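`Br[C:1]([CH:4]=[CH2:3])=[CH2:8].C1CC1[CH:2]=[O:7]>>Br[C:1]1=[CH:4][CH2:3][O:7][C@@H:2](C2CC2)[CH2:8]1`

`Br[C:1]([CH:4]=[CH2:3])=[CH2:8].COC[CH:2]=[O:7]>>COC[C@H:2]1[CH2:8][C:1](Br)=[CH:4][CH2:3][O:7]1`

Read from left to right, both reactions drawn here are of one class: each is a hetero-Diels-Alder reaction of a diene with a heterodienophile.

The single change between the two structures lies in the aldehyde: the cyclopropyl member carries a cyclopropyl ring on the carbonyl carbon C2, and the methoxymethyl member carries there a methylene group joined through an ether oxygen to a methyl group. Both reactions use one diene, a chain of four carbons running C8, C1, C4, C3, with double bonds between C8 and C1 and between C4 and C3, and a bromine on C1. The aldehyde brings its carbon-oxygen double bond, C2-O7. Two bonds form in each reaction: C8-C2 and C3-O7, each joining one end of the diene to one atom of the aldehyde. C8-C1, C4-C3 and C2-O7 each drop to a single bond, and C1-C4 rises to a double bond. The changed group is bonded directly to C2, so it sits on an atom that gains a bond. Each product is a six-membered ring of C1, C4, C3, O7, C2 and C8, with O7 as its one ring oxygen, bromine on the ring alkene carbon C1, and C2 a stereocentre as drawn, bearing the cyclopropyl or methoxymethyl group.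

The level B3LYP-D3(BJ)/def2-SVP and the gas phase apply to every barrier here; two barriers that lie 1.0 kcal/mol or less apart count as too close to call; a barrier means, for both members, the height above the separated molecules; one set of geometries, from B3LYP-D3(BJ)/def2-SVP, serves both kinds of energy, and the harmonic frequencies come from there too; for the free energies every molecule counts as an ideal gas at 1 atm and 298.15 K; the free energy, unlike the electronic energy, counts that two separate molecules give up free motion to reach one saddle point. Each member's transition state is the exo one; the endo paths are not compared here.

The barriers in electronic energy are 23.9 kcal/mol for the cyclopropyl member and 19.1 kcal/mol for the methoxymethyl member; the gap is 4.8 kcal/mol, and the lower barrier is the methoxymethyl member's.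

In free energy the barrier is 38.3 kcal/mol for the cyclopropyl member and 33.2 kcal/mol for the methoxymethyl member: the two lie 5.1 kcal/mol apart, and the methoxymethyl member has the lower barrier.

With the change of the kind of energy the cyclopropyl member's barrier moves by +14.4 kcal/mol and the methoxymethyl member's by +14.1 kcal/mol: the gap (the methoxymethyl member's barrier less the cyclopropyl member's) goes from -4.8 kcal/mol to -5.1 kcal/mol and so moves by 0.3 kcal/mol.

Among 509 counted pairs that 516 reactions of the class form, the median size of a barrier's move is 15.2 kcal/mol, that of a gap's move 0.4 kcal/mol; 0.7 kcal/mol or less is the move of eight gaps in ten; of the 357 pairs whose gap is called in electronic energy, the order in free energy is the same in 325, the reverse in none and too close to call in 32; the count takes in this pair too.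

When a further pair of the class is taken up, the estimate of the gap in free energy is the gap in electronic energy, to within 0.7 kcal/mol in eight cases of ten; the barriers themselves move at least twice as far: 15.2 kcal/mol in the median against 0.4 kcal/mol; how true the harmonic treatment is lies outside these numbers.

This pair's own move of the gap, 0.3 kcal/mol, lies within the 0.7 kcal/mol that covers eight cases of ten; the pair's order holds: the methoxymethyl member has the lower barrier in electronic energy and in free energy.

How often such an estimate holds was counted on some computed cases of the class; for further cases it may hold less often.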